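How close does a forecast made from the drawing alone come to the barrier and bond lengths of this ring closure?

Let us take it slowly, beginning with what the forecaster had in front of it. It could see the structures, the bonds that change, and what was being asked. It could see no number of the calculation. Here is the step: `C(N1CCC([N:7](C[C@@H]2[C@]3(C)CC[C@@H](C3(C)C)C2)CCC[CH2:1][Br:4])CC1)c1c(F)cc(Cl)cc1>>c1(F)c(CN2CCC(CC2)[N+:7]2(CCC[CH2:1]2)C[C@H]2C[C@@H]3C(C)([C@]2(CC3)C)C)ccc(Cl)c1.[Br-:4]`. The drawing shows a cyclisation in which an amine displaces bromide from its own chain. Read the drawing with care. N7 carries three carbon groups: a methylene on the bicyclic unit, a carbon of the piperidine ring, and a chain of four carbons that ends at C1, which bears Br4. N7-C1 forms and C1-Br4 breaks. The product holds a new five-membered ring with a positively charged nitrogen, and bromide stands apart as an anion.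

Now follow the forecaster's thinking. The forecaster reasoned that in the gas phase only the attraction between the two nascent ions would ease the separation of charge, and it judged such a step costly. The forecaster expected the tether to help by holding N7 near C1, but it expected the same tether to keep the attack from being straight. It thought the secondary piperidinyl carbon and the bicyclic methylene group would hinder the attack. It reasoned that three alkyl substituents would make N7 electron rich. The forecaster judged that these effects would balance into one figure for the barrier. The forecaster pictured C1-Br4 stretched beyond its normal length, and it expected N7-C1 to be fairly advanced but above its final length.

Now we can open the calculation. The source of both energies and geometries is a neural network potential, OrbMol v2. For the energies, gas-phase free energy (low modes treated after Grimme, 1 atm and 298 K) is meant, measured from the minimum on the reactant side.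

How high is the step, then? The computation yields a barrier that comes to 28.3 kcal/mol. The blind guess of 25.0 kcal/mol for the barrier was 3.3 kcal/mol too low. Beside it stands a 7.6 kcal/mol reaction energy from start to end of the path, where the products stay together as an ion pair. The barrier rests on one initial conformer.

Next comes the bond that breaks, C1-Br4. The reactant shows C1-Br4 measuring 1.95 Å in the path's first minimum, and the saddle point shows C1-Br4 of length 2.50 Å in the transition structure. The guess of 2.50 Å for C1-Br4 proved right to the printed digit.

That leaves the bond that forms, N7-C1. The product shows an N7-C1 length of 1.53 Å in the path's last minimum. GFN2-xTB gave the Wiberg bond orders. The transition state carries a C1-Br4 bond order of 0.55 in the transition structure and an N7-C1 bond order of 0.33. Its geometry has an N7-C1 distance of 2.04 Å at the saddle point. The forecast of 2.05 Å for N7-C1 turned out 0.01 Å too long. The potential was fitted to ωB97M-V/def2-TZVPD. The reaction energy is uphill only because nothing solvates the ions in the gas phase: in a polar solvent such a ring closure runs downhill, to the ammonium salt.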